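The forecaster thought of the nitrogen pair held in the ring before anything else on seeing the structures. The step in question is `COB(OC)[C@H]1C[C@H:2]2[CH:1]=[N:9][C@:6]1(C)[N:7]=[N:8]2>>COB(OC)[C@H]1C[CH:2]=[CH:1][N:9]=[C:6]1C.[N:8]#[N:7]`.

The step drawn here, read from left to right, is a retro-Diels-Alder loss of dinitrogen from the bicyclic adduct of an azine and an alkene.

What does the drawing itself say? C2, N8, N7, C6, N9 and C1 make up a six-membered ring, and N7 and N8 are joined by a double bond inside it. C2 and C6 are also linked through two further carbons, and the one next to C6 carries the dimethoxyboryl group. C6 also bears a methyl group. The bonds C6-N7 and N8-C2 break, and N7 and N8 leave as dinitrogen. C6-N9 and C2-C1 each rise to a double bond, N7-N8 rises to a triple bond, and C1-N9 drops to a single bond.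

Which of the two breaking bonds should stretch more? The forecaster reasoned that electron deficiency should develop at the quaternary carbon C6 as C6-N7 stretches. It argued that the lone pair on N9 and the alkyl substituent should stabilise that deficiency. The forecaster expected C6-N7 to be the longer of the two at the transition state. The forecaster assumed that C2 should draw its only stabilisation from conjugation with the double bond between C1 and N9. N8-C2 was therefore expected to be the shorter one.

Where on the path should the transition state lie? The forecaster reasoned that the step should release a great deal of energy as dinitrogen forms and a conjugated chain appears. It concluded that the transition state should lie early on the path. The breaking bonds would then be only moderately elongated.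

How high should the barrier be? The forecaster judged that a cyclic azo compound of this kind should lose dinitrogen readily. The barrier was guessed from this thought.

Now the calculation, beginning with the shape of the path. The path has a single stage. Its saddle point carries a single imaginary frequency of 502i cm-1.

The bond at the methyl-bearing carbon comes up for inspection here. The bicyclic reactant holds C6-N7 at 1.52 Å at the reactant end of the path. The optimised saddle point has C6-N7 at 1.81 Å at the transition state. The forecast of 2.30 Å for C6-N7 is 0.49 Å longer than the calculated value.

The other breaking bond comes next. The reactant has N8-C2 at 1.51 Å at the reactant end of the path, and the optimised saddle point has N8-C2 at 1.81 Å at the transition state. The forecast of 2.10 Å for N8-C2 is 0.29 Å longer than the calculated value.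

How far have these two bonds come? By bond order is meant the Wiberg bond order in the IAO basis, by charge the IAO charge, at B3LYP-D3(BJ)/def2-SVP. The bond order of C6-N7 at the transition state, 0.57, and that of N8-C2, 0.59, are about the same. The two breaking bonds have made 37% of their change in bond order on average at the transition state. The blind forecast that the transition state would be early holds: the saddle point is early.

What of the remaining bonds? The departing nitrogen pair stands at a bond order of 2.31 for N7-N8 at the transition state. Within the ring that stays behind, the calculation has a bond order of 1.24 for C6-N9, a bond order of 1.24 for C2-C1 and a bond order of 1.58 for C1-N9.

What remains is the energy. Energies are given in electronic energy at ωB97M-V/def2-TZVP//B3LYP-D3(BJ)/def2-SVP in the gas phase, unless something else is named, and a barrier is counted from the minimum at the reactant end of the path. Across the whole step, the calculation arrives at a reaction energy in electronic energy between the minima at the two ends of the path at ωB97M-V/def2-TZVP//B3LYP-D3(BJ)/def2-SVP in the gas phase that comes to -36.9 kcal/mol. On the way stands a 9.6 kcal/mol barrier in electronic energy above the minimum at the reactant end of the path at ωB97M-V/def2-TZVP//B3LYP-D3(BJ)/def2-SVP in the gas phase. The blind forecast of 24.0 kcal/mol for the barrier in electronic energy above the minimum at the reactant end of the path at ωB97M-V/def2-TZVP//B3LYP-D3(BJ)/def2-SVP in the gas phase lies 14.4 kcal/mol over the calculated value.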